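`CC[C:6](C)=[C:2]=O.CCC(C)=[C:1]=[O:5]`

Let us start with what is drawn. Both molecules are the same ketene, a cumulene whose end carbon carries a methyl and an ethyl group. In the first, C6 bears those two groups and is double-bonded to C2, which carries the oxygen. In the second, C1 is the central carbon, double-bonded to O5 and to a carbon with the same methyl and ethyl groups. The step we are looking at is `CC[C:6](C)=[C:2]=O.CCC(C)=[C:1]=[O:5]>>CC/C(C)=[C:1]1/[C@:6](C)(CC)[C:2](=O)[O:5]1`. As drawn, from left to right, this step is a [2+2] cycloaddition of two ketenes to a 4-alkylidene beta-lactone (the diketene type). The product as drawn holds a four-membered ring. C6-C1 forms and C2-O5 forms, while C6-C2 drops to a single bond and C1-O5 drops to a single bond.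

What would we say from the structures alone? The forecaster reasoned that the methyl and ethyl groups make C6 a better nucleophile toward C1. It reasoned that C6 would also end up a quaternary ring carbon beside the alkyl groups of the exocyclic alkene carbon. The forecaster expected that neighbourhood, the small ring and the lost freedom of two separate molecules to keep the barrier up. The forecaster reasoned that trading the two cumulated double bonds for new single bonds should release energy. It expected the four-membered ring and the quaternary centre to take part of that back. The lactone should still lie below the separated ketenes.

What follows is electronic energy at ωB97M-V/def2-TZVP on geometries from B3LYP-D3(BJ)/def2-SVP in the gas phase wherever nothing else is named, with each barrier counted from the separated molecules. The climb to the saddle point comes out as a barrier of 23.4 kcal/mol in electronic energy above the separated molecules at ωB97M-V/def2-TZVP//B3LYP-D3(BJ)/def2-SVP in the gas phase. On the height of that climb, the blind forecast of 29.0 kcal/mol for the barrier in electronic energy above the separated molecules at ωB97M-V/def2-TZVP//B3LYP-D3(BJ)/def2-SVP in the gas phase was 5.6 kcal/mol too high.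

Let us go through the kinds of energy. Zero-point energy brings us to a barrier of 24.5 kcal/mol in electronic energy with zero-point energy above the separated molecules at ωB97M-V/def2-TZVP//B3LYP-D3(BJ)/def2-SVP in the gas phase. Next on the board goes a barrier of 23.8 kcal/mol in enthalpy above the separated molecules at ωB97M-V/def2-TZVP//B3LYP-D3(BJ)/def2-SVP in the gas phase. Then comes a barrier of 37.5 kcal/mol in free energy (harmonic, 1 atm) above the separated molecules at ωB97M-V/def2-TZVP//B3LYP-D3(BJ)/def2-SVP in the gas phase. The treatment of low modes after Grimme gives each vibration an entropy between that of a harmonic oscillator and that of a free rotor, with softer vibrations lying closer to the rotor, while zero-point energy and enthalpy stay harmonic. That treatment gives a barrier of 38.5 kcal/mol in free energy (low modes after Grimme, 1 atm) above the separated molecules at ωB97M-V/def2-TZVP//B3LYP-D3(BJ)/def2-SVP in the gas phase. A change of standard state gives a barrier of 35.6 kcal/mol in free energy (harmonic, 1 M) above the separated molecules at ωB97M-V/def2-TZVP//B3LYP-D3(BJ)/def2-SVP in the gas phase. With the low-mode treatment, we write down a barrier of 36.6 kcal/mol in free energy (low modes after Grimme, 1 M) above the separated molecules at ωB97M-V/def2-TZVP//B3LYP-D3(BJ)/def2-SVP in the gas phase.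

Now the level of theory. With the saddle point and the minima on both sides kept as optimised at B3LYP-D3(BJ)/def2-SVP, the barrier in electronic energy above the separated molecules in the gas phase comes to 21.1 kcal/mol at B3LYP-D3(BJ)/def2-SVP, 24.3 kcal/mol at B3LYP-D3(BJ)/def2-TZVP, 21.9 kcal/mol at M06-2X/6-31G(d), 20.5 kcal/mol at PBE0-D3(BJ)/def2-TZVP and 23.4 kcal/mol at ωB97M-V/def2-TZVP. In electronic energy in the gas phase, the change from B3LYP-D3(BJ)/def2-SVP to B3LYP-D3(BJ)/def2-TZVP//B3LYP-D3(BJ)/def2-SVP raises the barrier, counted from the separated molecules, by 3.2 kcal/mol. We also note that in electronic energy in the gas phase, the change from B3LYP-D3(BJ)/def2-SVP to M06-2X/6-31G(d)//B3LYP-D3(BJ)/def2-SVP moves the barrier, counted from the separated molecules, by 0.8 kcal/mol, which counts as about the same. Our last entry in this row is that in electronic energy in the gas phase, the change from B3LYP-D3(BJ)/def2-SVP to PBE0-D3(BJ)/def2-TZVP//B3LYP-D3(BJ)/def2-SVP moves the barrier, counted from the separated molecules, by 0.6 kcal/mol, which counts as about the same.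

Solvent comes last on the board. Going from the gas phase to a conductor-like polarizable continuum model of acetonitrile at B3LYP-D3(BJ)/def2-SVP, in electronic energy, lowers the barrier, counted from the separated molecules, by 4.8 kcal/mol. Under the second model of that solvent, going from the gas phase to the SMD (solvation model based on density) continuum model of acetonitrile at B3LYP-D3(BJ)/def2-SVP, in electronic energy, lowers the barrier, counted from the separated molecules, by 4.2 kcal/mol. A second solvent comes next: going from the gas phase to a conductor-like polarizable continuum model of toluene at B3LYP-D3(BJ)/def2-SVP, in electronic energy, lowers the barrier, counted from the separated molecules, by 2.5 kcal/mol. Its other model closes the row: going from the gas phase to the SMD (solvation model based on density) continuum model of toluene at B3LYP-D3(BJ)/def2-SVP, in electronic energy, moves the barrier, counted from the separated molecules, by 0.9 kcal/mol, which counts as about the same.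

Where does the step lead? The path shows a reaction energy of -29.1 kcal/mol in electronic energy between the minima at the two ends of the path at B3LYP-D3(BJ)/def2-SVP in the gas phase. We also have a reaction energy of -32.4 kcal/mol in electronic energy between the minima at the two ends of the path at ωB97M-V/def2-TZVP//B3LYP-D3(BJ)/def2-SVP in the gas phase. The two sides give a reaction energy of -37.6 kcal/mol in electronic energy between the separate, relaxed molecules of the two sides at ωB97M-V/def2-TZVP//B3LYP-D3(BJ)/def2-SVP in the gas phase. The blind forecast of -18.0 kcal/mol for the reaction energy in electronic energy between the separate, relaxed molecules of the two sides at ωB97M-V/def2-TZVP//B3LYP-D3(BJ)/def2-SVP in the gas phase was 19.6 kcal/mol too high.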